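Which bonds have to be made and broken in `O=[C:1]=[C:4](Cl)/[CH:5]=[CH:7]\[CH:8]=[CH2:2]>>O=[C:1]1[CH2:2][CH:8]=[CH:7][CH:5]=[C:4]1Cl`, and what do two kinds of calculation give for the barrier of this step?

The step drawn here, read from left to right, is a six-electron ring closure of a dienylketene to a cyclohexa-2,4-dienone.

C1-C2 is the one new bond. In the reactant, C1 is the central carbon of the ketene, double-bonded to oxygen and to C4. C4 bears the chlorine atom and the chain through C5, C7 and C8 to the methylene carbon C2. C1-C4 drops to a single bond, C4-C5 rises to a double bond, C5-C7 drops to a single bond, C7-C8 rises to a double bond and C8-C2 drops to a single bond. New in the product is a six-membered carbon ring: C1 is a ring ketone carbon, C2 a saturated methylene, and chlorine stands on the ring double bond at C4.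

The geometries come from B3LYP-D3(BJ)/def2-SVP; the barriers, electronic energies in the gas phase, count from the reactant at its lowest located minimum. This step's barrier reads 6.9 kcal/mol at B3LYP-D3(BJ)/def2-SVP and 7.8 kcal/mol at B3LYP-D3(BJ)/def2-TZVP, a move by +0.9 kcal/mol. For that change the class's median is +1.3 kcal/mol over 115 steps computed alike; eight of ten lie between +0.9 kcal/mol and +1.8 kcal/mol; this step lies at the lower edge of that span. For a next step of this class computed alike, add the class's median to its barrier at B3LYP-D3(BJ)/def2-SVP and allow 0.5 kcal/mol either way for the barrier at B3LYP-D3(BJ)/def2-TZVP: the sum lay that near in eight of ten or more of the steps counted. With nothing added this step's barrier at B3LYP-D3(BJ)/def2-SVP lies 0.9 kcal/mol from the one at B3LYP-D3(BJ)/def2-TZVP; the class's median brings it to 8.2 kcal/mol, which is 0.4 kcal/mol off: within the allowance. This step belongs to the 115 steps counted.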